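Two bonds have to be made in `CC(=O)O/[CH:1]=[CH:2]/[CH:4]=[CH:9]/C.c1coc([CH:6]=[O:3])n1>>CC(=O)O[C@@H:1]1[CH:2]=[CH:4][C@H:9](C)[C@H:6](c2ncco2)[O:3]1`: C9-C6 and C1-O3. No pair of atoms loses its bond altogether. C4-C2 rises to a double bond, while C9-C4, C2-C1 and C6-O3 each drop to a single bond. A ring of six atoms closes, with O3 joined to C1, the carbon that carries the ester oxygen.

The diene `C/C=C/C=C/OC(C)=O` stays the same from one reaction to the other. What changes is its partner: the group on C6 is oxazol-2-yl in `[O:3]=[CH:6]c1ncco1` and difluoromethyl in `[O:3]=[CH:6]C(F)F`. C6 gains a bond, and the varied group sits directly on it. What does this one swap do to the barrier? And how do the two new bonds stand at each transition state?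

Energies come first. Unless something else is named, an energy here is an electronic energy at ωB97M-V/def2-TZVP on geometries from B3LYP-D3(BJ)/def2-SVP in the gas phase and a barrier is counted from the separated molecules. From the difluoromethyl member to the oxazol-2-yl member the barrier in electronic energy above the separated molecules at ωB97M-V/def2-TZVP//B3LYP-D3(BJ)/def2-SVP in the gas phase goes up by 1.8 kcal/mol, from 15.2 kcal/mol to 17.0 kcal/mol. For the same two members, the barrier in electronic energy above the separated molecules at B3LYP-D3(BJ)/def2-SVP in the gas phase for the oxazol-2-yl member, 13.1 kcal/mol, is higher than that for the difluoromethyl member, 8.9 kcal/mol.

The group stands on C6. The bond to ask about next is C9-C6. How long is it at each transition state? The difluoromethyl member shows C9-C6 at 2.03 Å at the transition state of the difluoromethyl member, and the oxazol-2-yl member shows C9-C6 at 2.06 Å at the transition state of the oxazol-2-yl member.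

O3 is bonded to C6 in both partners, one atom away from the varied group. What is the length of C1-O3 in each? C1-O3 at the transition state of the difluoromethyl member, 2.10 Å, is longer than that bond at the transition state of the oxazol-2-yl member, 1.97 Å.

Length is one measure of a forming bond, and bond order is another. By bond order is meant the Wiberg bond order in the IAO basis, at B3LYP-D3(BJ)/def2-SVP. How far have the two bonds come in each member? The mean share of their change in bond order that the two forming bonds have made at the transition state of the difluoromethyl member, 37%, and that at the transition state of the oxazol-2-yl member, 41%, are about the same.

How evenly do the two bonds change? The synchronicity at the transition state of the difluoromethyl member, 0.73, is smaller than that at the transition state of the oxazol-2-yl member, 0.88. Within the difluoromethyl member, at the transition state of the difluoromethyl member, C9-C6 is further along than C1-O3.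

Where does each transition state sit on the path? The transition state of the difluoromethyl member is early, and the transition state of the oxazol-2-yl member is central.

Where does the step end? The reaction energy in electronic energy between the separate, relaxed molecules of the two sides at ωB97M-V/def2-TZVP//B3LYP-D3(BJ)/def2-SVP in the gas phase for the oxazol-2-yl member, -30.9 kcal/mol, is higher than that for the difluoromethyl member, -35.5 kcal/mol.

Does the C1-O3 distance at the transition state go along with the barrier in this pair?

In this pair the lower barrier in electronic energy above the separated molecules at ωB97M-V/def2-TZVP//B3LYP-D3(BJ)/def2-SVP in the gas phase goes with the longer C1-O3 distance at the transition state.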